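As drawn, `C/[CH:1]=[CH:7]/[CH:2]=[CH2:5].Fc1c(F)c(F)c(C[CH:6]=[O:9])c(F)c1F>>C[C@H:1]1[CH:7]=[CH:2][CH2:5][O:9][C@H:6]1Cc1c(F)c(F)c(F)c(F)c1F` has a methyl group on C1 of the diene and a bare methylene end at C5, with C7 and C2 lying between them. In the other reactant, C6 is an aldehyde carbon, doubly bonded to O9 and joined through a methylene link to a benzene ring bearing five fluorine atoms. Two bonds form, C1-C6 and C5-O9. C1-C7, C2-C5 and C6-O9 each drop to a single bond, and C7-C2 rises to a double bond. A six-membered ring closes, containing one oxygen atom, and the methyl group and the fluorinated arylmethyl group end up on adjacent ring carbons, C1 and C6.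

As drawn, from left to right, this step is a hetero-Diels-Alder reaction of a diene with a heterodienophile.

The saddle point and the minima on both sides were optimised at B3LYP-D3(BJ)/def2-SVP, and at that saddle point the reacting atoms form a ring of six atoms in an endo arrangement. Two questions are open. How high is the barrier at the level of the geometries, and what do other levels give on the same set of structures?

For the discussion of energies, unless the sentence names something else, read every energy as electronic energy at B3LYP-D3(BJ)/def2-SVP in the gas phase and every barrier as measured from the separated molecules. The starting point is a barrier of 17.1 kcal/mol above the separated molecules, in electronic energy at B3LYP-D3(BJ)/def2-SVP in the gas phase. Beside it the calculation places a -25.9 kcal/mol reaction energy between the separate, relaxed molecules of the two sides, in electronic energy at B3LYP-D3(BJ)/def2-SVP in the gas phase.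

The first comparison removes the dispersion term from the energy and leaves the structures untouched. What remains is a barrier of 29.7 kcal/mol above the separated molecules, in electronic energy at B3LYP/def2-SVP//B3LYP-D3(BJ)/def2-SVP in the gas phase. The same single points yield a -17.8 kcal/mol reaction energy between the separate, relaxed molecules of the two sides, in electronic energy at B3LYP/def2-SVP//B3LYP-D3(BJ)/def2-SVP in the gas phase. At B3LYP-D3(BJ)/def2-SVP, in electronic energy, the D3(BJ) dispersion term lowers the barrier, counted from the separated molecules, by 12.6 kcal/mol.

A further level comes next, on the same structures. Its single points give a barrier of 15.7 kcal/mol above the separated molecules, in electronic energy at PBE0-D3(BJ)/def2-SVP//B3LYP-D3(BJ)/def2-SVP in the gas phase. For the overall step they give a -34.1 kcal/mol reaction energy between the separate, relaxed molecules of the two sides, in electronic energy at PBE0-D3(BJ)/def2-SVP//B3LYP-D3(BJ)/def2-SVP in the gas phase. Against the level of the geometries, in electronic energy in the gas phase, the change from B3LYP-D3(BJ)/def2-SVP to PBE0-D3(BJ)/def2-SVP//B3LYP-D3(BJ)/def2-SVP lowers the barrier, counted from the separated molecules, by 1.4 kcal/mol.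

One more level remains, again on these structures. Here the calculation arrives at a barrier of 21.7 kcal/mol above the separated molecules, in electronic energy at M06-2X/6-311+G(d,p)//B3LYP-D3(BJ)/def2-SVP in the gas phase. The overall step comes to a -28.6 kcal/mol reaction energy between the separate, relaxed molecules of the two sides, in electronic energy at M06-2X/6-311+G(d,p)//B3LYP-D3(BJ)/def2-SVP in the gas phase. Set beside the level of the geometries, in electronic energy in the gas phase, the change from B3LYP-D3(BJ)/def2-SVP to M06-2X/6-311+G(d,p)//B3LYP-D3(BJ)/def2-SVP raises the barrier, counted from the separated molecules, by 4.6 kcal/mol.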